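The forecaster could see the structures, the bonds that change and the level and medium, and it could see no number of the calculation. The step as drawn is `Clc1ccccc1[C@H:2]([CH:6]=[CH2:8])[S:4][C:9]#[N:5]>>Clc1ccccc1/[CH:2]=[CH:6]\[CH2:8][N:5]=[C:9]=[S:4]`. As drawn, from left to right, this step is a [3,3]-sigmatropic rearrangement of an allylic cyanate or thiocyanate to an isocyanate or isothiocyanate.

On the left, C2 carries three groups besides its hydrogen: an ortho-chlorophenyl ring, the alkene carbon C6 and the sulfur S4. S4 is joined to C9, and C9 is triple-bonded to N5, while C8 is the terminal carbon of the alkene. Reading across to the right, N5-C8 forms and S4-C2 breaks. C2-C6 rises to a double bond, C6-C8 drops to a single bond and C9-S4 rises to a double bond. N5-C9 is drawn triple on the left and double on the right. The alkene of the product therefore stands between C2 and C6, next to the aryl ring, and S4 ends as the terminal atom of the chain through C9 and N5. The atoms S4, C9, N5, C8, C6 and C2 form a ring of six atoms at the transition state.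

The forecaster reasoned that the substituents should push this transition state toward a dissociative character. It reasoned that C2 would be a benzylic centre from which the sulfur departs. Positive character building on C2 should spread into the aryl ring, and the fragment holding S4, C9 and N5 should carry the complementary negative character on its sulfur and nitrogen. The forecaster expected S4-C2 to be stretched at the transition state, and it expected N5-C8 to be still long. The forecaster concluded that the transition state would be central, with both bonds in mid-change. For the height of the barrier, the forecaster argued that no charge would need to separate fully. It reasoned that conjugation of the new alkene with the aryl ring would lower the transition state. The forecaster judged that the benzylic help would be weighed against the entropy lost in the cyclic arrangement, and that this balance would fix the barrier.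

The optimised structures settle the distances, starting with the bond that must break. The structure on the left has S4-C2 measuring 1.89 Å at the reactant end of the path. The saddle point of the path has S4-C2 measuring 2.70 Å at the transition state. The forecast of 2.60 Å for S4-C2 is 0.10 Å shorter than the calculated value and counts as a hit.

The new bond comes next, seen from the finished product, which has N5-C8 measuring 1.44 Å at the product end of the path. The saddle point has N5-C8 measuring 2.25 Å at the transition state. The forecast of 2.20 Å for N5-C8 is 0.05 Å shorter than the calculated value and counts as a hit.

To follow the electrons in these bonds, by bond order is meant the Wiberg bond order in the IAO basis, by charge the IAO charge, at B3LYP-D3(BJ)/def2-SVP. The ring can now be gone through bond by bond. The two bonds named in the drawing carry N5-C8 with a bond order of 0.25 at the transition state and S4-C2 with a bond order of 0.27. Further bonds of the ring carry C9-S4 with a bond order of 1.51 and C2-C6 with a bond order of 1.44. Also in the ring stand N5-C9 with a bond order of 2.42 and C6-C8 with a bond order of 1.49. The next question is where the transition state lies on the way across. N5-C8 has made 25% of its change in bond order, and S4-C2 has made 71% of its change in bond order. On average the two forming and breaking bonds stand at 48% of their change in bond order. The blind forecast that the transition state would be central holds: this is a central transition state.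

The course of the path is the next matter: the path runs in one stage. S4-C2 is further along than N5-C8 at the transition state.

Energies remain. The level is ωB97M-V/def2-TZVP//B3LYP-D3(BJ)/def2-SVP in the gas phase, the energies are given in free energy (low modes after Grimme, 1 M) and a barrier is counted from the minimum at the reactant end of the path, unless something else is named. For the overall step the calculation gives a reaction energy that comes to -5.8 kcal/mol between the minima at the two ends of the path, in free energy (low modes after Grimme, 1 M) at ωB97M-V/def2-TZVP//B3LYP-D3(BJ)/def2-SVP in the gas phase.

A first set of shifts of the barrier comes next. At B3LYP-D3(BJ)/def2-SVP, in electronic energy, a conductor-like polarizable continuum model of acetonitrile in place of the gas phase moves the barrier, counted from the reactant at its lowest located minimum, by 0.0 kcal/mol: the two values count as about the same. Beside that, at B3LYP-D3(BJ)/def2-SVP, in electronic energy, the SMD (solvation model based on density) continuum model of acetonitrile in place of the gas phase lowers the barrier, counted from the reactant at its lowest located minimum, by 1.3 kcal/mol. Two further shifts complete the set. At B3LYP-D3(BJ)/def2-SVP, in electronic energy, a conductor-like polarizable continuum model of toluene in place of the gas phase moves the barrier, counted from the reactant at its lowest located minimum, by 0.0 kcal/mol: the two values count as about the same. At B3LYP-D3(BJ)/def2-SVP, in electronic energy, the SMD (solvation model based on density) continuum model of toluene in place of the gas phase lowers the barrier, counted from the reactant at its lowest located minimum, by 1.3 kcal/mol.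

The height of the climb itself is the remaining question. Level after level on the same structures (the saddle point and the minima on both sides, from B3LYP-D3(BJ)/def2-SVP), the barrier in free energy (low modes after Grimme, 1 M) above the minimum at the reactant end of the path in the gas phase reads 16.5 kcal/mol at B3LYP-D3(BJ)/def2-SVP, 17.1 kcal/mol at B3LYP-D3(BJ)/def2-TZVP, 25.4 kcal/mol at M06-2X/def2-TZVP, 25.0 kcal/mol at ωB97X-D/6-311+G(d,p) and 26.7 kcal/mol at ωB97M-V/def2-TZVP. The blind forecast of 24.0 kcal/mol for the barrier in free energy (low modes after Grimme, 1 M) above the minimum at the reactant end of the path at ωB97M-V/def2-TZVP//B3LYP-D3(BJ)/def2-SVP in the gas phase lies 2.7 kcal/mol under the calculated value.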